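Notes to self, forecast first. The forecaster could see the drawn structures, the list of bonds that change, the level and the medium; it could see no number from the calculation.

The step as drawn: `[O-:2][C@@](OC)([C@@H](N1C(c2c(C1)cccc2)=O)CO)[NH2+:3]CCC.c1cc[nH:9][c:7](=[O:8])c1>>O=C1c2c(cccc2)CN1[C@@H](CO)[C@@](OC)([NH:3]CCC)[OH:2].[n:9]1[c:7]([OH:8])cccc1`. In kind, the step is a proton relay through 2-pyridone that turns a zwitterionic tetrahedral adduct into the neutral form.

Reading the left side: N3 carries a propyl group, H3 and a formal positive charge. O2 carries a formal negative charge. Both sit on one tetrahedral carbon, which also bears a methoxy group and a carbon with a hydroxymethyl group and the nitrogen of a ring amide. The pyridone has H9 on its ring nitrogen N9, and O8 is double-bonded to C7. Reading the right side: N3 is neutral, O2 bears the former H9, N9 has no hydrogen, and O8 bears the former H3. Across the step, O2-H9 and H3-O8 form, N3-H3 and N9-H9 break, and O8-C7 becomes single.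

The forecaster reasoned that the charge-separated reactants would be very high in energy in the gas phase. It reasoned that the bare alkoxide at O2 would be a powerful base and that the ammonium at N3 would be a strong acid by comparison. The forecaster argued that losing the charge separation would give a large drive, and it concluded that the barrier should be very small. It thought zero-point loss of the stretched modes would erode the barrier further.

For the lengths, the forecaster pictured the motion as concerted but clearly asynchronous. It expected the transfer of H9 to O2 to be the more favourable half and to run ahead. It expected N9-H9 to be stretched well past a normal nitrogen-hydrogen distance at the saddle point. The forecaster pictured growing negative charge on O8, and it expected that charge to pull H3 off N3. It expected H3 to sit between N3 and O8, since that transfer should define the saddle.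

Now the calculation. Both energies and geometries come from OrbMol v2, a neural network potential. Barriers count from the reactant-side minimum, in gas-phase free energy (low modes after Grimme, 1 atm and 298 K); at the reactant end the molecules form one complex.

This step has a 3.4 kcal/mol barrier. The blind forecast of 3.0 kcal/mol for the barrier proved 0.4 kcal/mol too low. For the overall step, the calculation yields a 0.2 kcal/mol reaction energy between the two end minima, where the products remain together as one complex. At this level and between these minima, the step falls short of the large drive that the forecaster expected. A single arrangement and conformer of the partners was followed, and a lower one is not ruled out.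

On to the bonds. GFN2-xTB yielded the Wiberg bond orders.

Take H9. The ring nitrogen carries it with N9-H9 of length 1.04 Å at the reactant end, and next comes N9-H9 at 1.38 Å at the saddle point. The forecast of 1.50 Å for N9-H9 lay 0.12 Å too long. On the receiving oxygen, the optimised structures have O2-H9 of length 1.12 Å in the transition structure and O2-H9 at 0.99 Å at the end of the path. Around H9 there is an N9-H9 bond order of 0.32 in the transition state and an O2-H9 bond order of 0.54. In the pyridone carbonyl there is an O8-C7 bond order of 1.38.

Now H3. N3 carries it with N3-H3 of length 1.04 Å at the path's start, and next comes N3-H3 at 1.12 Å in the transition structure. Around this hydrogen there is an N3-H3 bond order of 0.65 and an H3-O8 bond order of 0.23. O8 holds it with H3-O8 measuring 1.00 Å at the path's end, set beside an H3-O8 separation of 1.44 Å at the transition state. The guess of 1.30 Å for H3-O8 turned out 0.14 Å too short. The potential was trained to match ωB97M-V in def2-TZVPD. A shift fitted to DFT on related steps lowered the energy of the saddle point by three tenths of a kcal/mol. A hydrogen bond that is not drawn joins a hydroxyl hydrogen of the substrate to O2 at all three points. Not drawn is a hydrogen bond at the start and at the transition state, from a hydrogen on nitrogen of the substrate to a carbonyl oxygen of the substrate.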